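`CC(C)/[N:8]=[C:4](\C)[N-:5][N+:3]#[C:6]c1ccoc1`

Let us start with the one thing that differs between our two structures: the group on C6. In `C/[C:4](=[N:8]\C(C)C)[N-:5][N+:3]#[C:6]c1ccoc1` C6 carries a 3-furyl group, and in `COC(=O)C[C:6]#[N+:3][N-:5]/[C:4](C)=[N:8]/C(C)C` it carries a (methoxycarbonyl)methyl group. The methyl group on C4, the isopropyl group on N8 and the chain from C6 through N3, N5 and C4 to N8 stay as drawn in both.

Take the 3-furyl member as a reaction on the board: `CC(C)/[N:8]=[C:4](\C)[N-:5][N+:3]#[C:6]c1ccoc1>>CC(C)[n:8]1[c:4](C)[n:5][n:3][c:6]1-c1ccoc1`. On the left, C6 is triply bonded to N3, N3 bears a plus charge, N5 bears a minus charge, and N8 is double-bonded to C4. C6-N8 forms, and the product `C[c:4]1[n:5][n:3][c:6](-c2ccoc2)[n:8]1C(C)C` has a five-membered ring holding C6, N3, N5, C4 and N8. The varied group therefore sits directly on an atom that gains a bond, with the group itself outside the new ring.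

That leaves us some open questions. What does the swap do to the barrier? What do we find at each transition state? Where does each member end up?

A word on the energies comes first: unless something else is named, an energy here is an electronic energy at ωB97M-V/def2-TZVP on geometries from B3LYP-D3(BJ)/def2-SVP in the gas phase and a barrier is counted from the minimum at the reactant end of the path. For the barrier itself, from the 3-furyl member to the (methoxycarbonyl)methyl member the barrier in electronic energy above the minimum at the reactant end of the path at ωB97M-V/def2-TZVP//B3LYP-D3(BJ)/def2-SVP in the gas phase goes down by 1.4 kcal/mol, from 3.1 kcal/mol to 1.7 kcal/mol.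

Now we go to the saddle points, and we begin at C6, the atom carrying the group we changed. One convention is needed here: the bond orders are of Wiberg's kind, in the IAO basis, at B3LYP-D3(BJ)/def2-SVP. How far apart are C6 and N8 in each member? In the optimised structures, C6-N8 at the transition state of the 3-furyl member, 2.51 Å, and that bond at the transition state of the (methoxycarbonyl)methyl member, 2.52 Å, are about the same.

Where on the path do these two saddle points stand? Here the calculation is plain: the transition state is early in both members.

Now we turn to the other end of the path, the closed ring in each member. The reaction energy in electronic energy between the minima at the two ends of the path at ωB97M-V/def2-TZVP//B3LYP-D3(BJ)/def2-SVP in the gas phase for the 3-furyl member, -61.1 kcal/mol, is higher than that for the (methoxycarbonyl)methyl member, -66.1 kcal/mol.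

A further pair of barriers goes on the board, from the method that supplied the geometries. The 3-furyl member has a barrier for the 3-furyl member of 4.1 kcal/mol in electronic energy above the minimum at the reactant end of the path at B3LYP-D3(BJ)/def2-SVP in the gas phase. Its partner has a barrier for the (methoxycarbonyl)methyl member of 2.4 kcal/mol in electronic energy above the minimum at the reactant end of the path at B3LYP-D3(BJ)/def2-SVP in the gas phase.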